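`O=[C:2]1[CH2:4]/[C:7](=C\c2ncco2)[O:8]1`

Start with the bonds. C4-C7 breaks. C2-O8 breaks. Those are the two ring bonds that have to go, and they stand across from each other in the ring.

Let me look at the reactant, `O=[C:2]1[CH2:4]/[C:7](=C\c2ncco2)[O:8]1`. It holds a four-membered ring: C2, C4, C7 and O8. C2 carries a carbonyl oxygen outside the ring. C4 is a methylene group. C7 carries an exocyclic double bond to a carbon that bears the oxazole ring. O8 links C7 back to C2.

Now I cut. With the two ring bonds gone, the ring splits into two pieces. One piece keeps C2 and C4. The other keeps C7 and O8. What happens to the two ring bonds that stay? C4-C2 rises to a double bond. O8-C7 rises to a double bond. So C2 ends with a double bond on each side, and I get `O=[C:2]=[CH2:4]`. C7 ends the same way, between O8 and the carbon that bears the oxazole, and I get `C(c1ncco1)=[C:7]=[O:8]`. Two ketenes from one ring. I commit to that.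

The saddle point and the minima on both sides were optimised at B3LYP-D3(BJ)/def2-SVP. Every other level here is a single point on those geometries.

My questions are these. How high is the barrier at the geometry's own level? What does each of the other levels say for the same step? What does the dispersion term do by itself?

One convention before any energy: unless something else is named, an energy here is an electronic energy at B3LYP-D3(BJ)/def2-SVP in the gas phase, and a barrier is counted from the reactant at its lowest located minimum.

For the geometry's own level, the calculation finds a barrier of 38.4 kcal/mol in electronic energy above the reactant at its lowest located minimum at B3LYP-D3(BJ)/def2-SVP in the gas phase. The two separated ketenes come with a reaction energy of 30.3 kcal/mol in electronic energy between the separate, relaxed molecules of the two sides at B3LYP-D3(BJ)/def2-SVP in the gas phase.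

I take away the dispersion term and keep the rest. That leaves a barrier of 39.7 kcal/mol in electronic energy above the reactant at its lowest located minimum at B3LYP/def2-SVP//B3LYP-D3(BJ)/def2-SVP in the gas phase. As for the term itself, at B3LYP-D3(BJ)/def2-SVP, in electronic energy, the D3(BJ) dispersion term lowers the barrier, counted from the reactant at its lowest located minimum, by 1.4 kcal/mol. The products now stand at a reaction energy of 26.7 kcal/mol in electronic energy between the separate, relaxed molecules of the two sides at B3LYP/def2-SVP//B3LYP-D3(BJ)/def2-SVP in the gas phase.

Next level. I get a barrier of 45.4 kcal/mol in electronic energy above the reactant at its lowest located minimum at M06-2X/6-31G(d)//B3LYP-D3(BJ)/def2-SVP in the gas phase. As a shift, set against B3LYP-D3(BJ)/def2-SVP, M06-2X/6-31G(d)//B3LYP-D3(BJ)/def2-SVP raises the barrier, counted from the reactant at its lowest located minimum, by 7.0 kcal/mol, both in electronic energy in the gas phase. The product side has a reaction energy of 36.0 kcal/mol in electronic energy between the separate, relaxed molecules of the two sides at M06-2X/6-31G(d)//B3LYP-D3(BJ)/def2-SVP in the gas phase.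

Next one. The single points yield a barrier of 39.5 kcal/mol in electronic energy above the reactant at its lowest located minimum at PBE0-D3(BJ)/def2-TZVP//B3LYP-D3(BJ)/def2-SVP in the gas phase. In terms of the shift, set against B3LYP-D3(BJ)/def2-SVP, PBE0-D3(BJ)/def2-TZVP//B3LYP-D3(BJ)/def2-SVP raises the barrier, counted from the reactant at its lowest located minimum, by 1.2 kcal/mol, both in electronic energy in the gas phase. For the ketenes I note a reaction energy of 33.4 kcal/mol in electronic energy between the separate, relaxed molecules of the two sides at PBE0-D3(BJ)/def2-TZVP//B3LYP-D3(BJ)/def2-SVP in the gas phase.

One level remains. It has a barrier of 39.8 kcal/mol in electronic energy above the reactant at its lowest located minimum at ωB97X-D/6-311+G(d,p)//B3LYP-D3(BJ)/def2-SVP in the gas phase. With it goes a reaction energy of 29.0 kcal/mol in electronic energy between the separate, relaxed molecules of the two sides at ωB97X-D/6-311+G(d,p)//B3LYP-D3(BJ)/def2-SVP in the gas phase. For the barrier, set against B3LYP-D3(BJ)/def2-SVP, ωB97X-D/6-311+G(d,p)//B3LYP-D3(BJ)/def2-SVP raises the barrier, counted from the reactant at its lowest located minimum, by 1.5 kcal/mol, both in electronic energy in the gas phase.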